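Here are your two molecules and the product they give: `FC(F)(F)/[CH:3]=[CH:8]/[CH:4]=[CH2:7].Fc1cc(F)cc(C[CH:5]=[O:1])c1>>Fc1cc(F)cc(C[C@H:5]2[C@@H:3](C(F)(F)F)[CH:8]=[CH:4][CH2:7][O:1]2)c1`. Before anything happens, look at what sits on the reacting atoms. C3 carries the trifluoromethyl group. C7, at the other end of the four-carbon chain, is a bare methylene end. Between them stand C8 and C4, each with one hydrogen. In the second molecule, what does C5 carry? One hydrogen, a double bond to O1, and a methylene link to a benzene ring with two fluorine atoms.

Now compare the two sides. C3-C5 forms and C7-O1 forms, so a ring closes, and in the product that ring has six members: O1, C5, C3, C8, C4 and C7. C8-C4 rises to a double bond. C3-C8 drops to a single bond. C4-C7 drops to a single bond. C5-O1 drops to a single bond as well.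

The step drawn here, read from left to right, is a hetero-Diels-Alder reaction of a diene with a heterodienophile.

The calculation locates an endo transition state, in which the reacting atoms form a ring of six atoms. How high does that saddle point lie? One saddle point can be quoted as several numbers, all correct, so which number do you mean when you say "the barrier"? How far does it move when the level of theory changes? And how far when the medium changes?

Let us fix our terms: unless the sentence names something else, read every energy as electronic energy at ωB97M-V/def2-TZVP on geometries from B3LYP-D3(BJ)/def2-SVP in the gas phase and every barrier as measured from the separated molecules. On those terms, the calculation arrives at a barrier that comes to 22.2 kcal/mol above the separated molecules, in electronic energy at ωB97M-V/def2-TZVP//B3LYP-D3(BJ)/def2-SVP in the gas phase.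

Now keep the geometries and change the level. On the geometries optimised at B3LYP-D3(BJ)/def2-SVP, the saddle point's and those of the minima on both sides, the barrier in electronic energy above the separated molecules in the gas phase comes to 14.8 kcal/mol at B3LYP-D3(BJ)/def2-SVP, 27.0 kcal/mol at B3LYP/6-31G(d), 20.0 kcal/mol at M06-2X/6-311+G(d,p), 22.4 kcal/mol at M06-2X/def2-TZVP and 22.2 kcal/mol at ωB97M-V/def2-TZVP.

How far has each of these moved from the level that produced the geometries? Start here: from B3LYP-D3(BJ)/def2-SVP to B3LYP/6-31G(d)//B3LYP-D3(BJ)/def2-SVP the barrier, counted from the separated molecules, rises by 12.2 kcal/mol; both barriers are in electronic energy in the gas phase. Next, from B3LYP-D3(BJ)/def2-SVP to M06-2X/6-311+G(d,p)//B3LYP-D3(BJ)/def2-SVP the barrier, counted from the separated molecules, rises by 5.2 kcal/mol; both barriers are in electronic energy in the gas phase. Then, from B3LYP-D3(BJ)/def2-SVP to M06-2X/def2-TZVP//B3LYP-D3(BJ)/def2-SVP the barrier, counted from the separated molecules, rises by 7.6 kcal/mol; both barriers are in electronic energy in the gas phase.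

What about the medium? Take two solvents, each with two continuum models. Going from the gas phase to a conductor-like polarizable continuum model of acetonitrile at B3LYP-D3(BJ)/def2-SVP, in electronic energy, raises the barrier, counted from the separated molecules, by 3.5 kcal/mol. With the second model, going from the gas phase to the SMD (solvation model based on density) continuum model of acetonitrile at B3LYP-D3(BJ)/def2-SVP, in electronic energy, raises the barrier, counted from the separated molecules, by 3.4 kcal/mol. Now the other solvent: going from the gas phase to a conductor-like polarizable continuum model of toluene at B3LYP-D3(BJ)/def2-SVP, in electronic energy, raises the barrier, counted from the separated molecules, by 1.9 kcal/mol. And with its second model, going from the gas phase to the SMD (solvation model based on density) continuum model of toluene at B3LYP-D3(BJ)/def2-SVP, in electronic energy, raises the barrier, counted from the separated molecules, by 2.3 kcal/mol.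

Where does the step lead? The path shows a -15.4 kcal/mol reaction energy between the minima at the two ends of the path, in electronic energy at B3LYP-D3(BJ)/def2-SVP in the gas phase. The step carries a -17.4 kcal/mol reaction energy between the minima at the two ends of the path, in electronic energy at ωB97M-V/def2-TZVP//B3LYP-D3(BJ)/def2-SVP in the gas phase.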